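The question is which bonds change between the named atoms when methanol meets the imine of this reaction, and what barrier the step has: `[CH3:3][OH:6].N#CC/[N:2]=[CH:4]/c1ccccc1>>[CH2:3]=[O:6].N#CC[NH:2][CH2:4]c1ccccc1`. In methanol, `[CH3:3][OH:6]`, C3 is a methyl carbon bearing O6 and three hydrogens, H3 among them, and O6 bears H6 beside C3. In the imine, `N#CC/[N:2]=[CH:4]/c1ccccc1`, C4 bears a phenyl group and one hydrogen and is double-bonded to N2, while N2 bears a cyanomethyl group, whose methylene carbon stands between N2 and the cyano group. Each molecule is neutral as drawn, with no formal charge on any atom.

The step drawn here, read from left to right, is an uncatalysed transfer of two hydrogens from an alcohol to an imine.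

The two hydrogens that travel stand on different atoms of methanol: H3 on carbon, H6 on oxygen. They arrive at the two ends of the imine double bond. H3 passes from C3 to C4: the H3-C3 bond breaks and the H3-C4 bond forms. H6 passes from O6 to N2: the O6-H6 bond breaks and the H6-N2 bond forms. The C3-O6 bond rises to a double bond, and the C4-N2 bond drops to a single bond. C3 stays joined to O6, and C4 stays joined to N2. No bond of the phenyl group or the cyano group changes. The products are formaldehyde, `[CH2:3]=[O:6]`, whose O6 now bears no hydrogen, and the secondary amine `N#CC[NH:2][CH2:4]c1ccccc1`, whose C4 is a methylene carbon and whose N2 now bears the former H6.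

Electronic energies in the gas phase, barriers from the separated molecules; both levels on geometries from B3LYP-D3(BJ)/def2-SVP. At B3LYP/def2-SVP this step's barrier is 28.5 kcal/mol, at B3LYP-D3(BJ)/def2-SVP 21.6 kcal/mol: a move by -6.9 kcal/mol. Over 62 steps of the class, computed alike, that change has a median of -6.7 kcal/mol; its middle eight tenths run from -8.2 kcal/mol to -5.8 kcal/mol: this step lies inside that span. The barrier at B3LYP/def2-SVP with the class's median added came within 1.5 kcal/mol of the barrier at B3LYP-D3(BJ)/def2-SVP in eight of ten or more of these steps: allow for as much on a next step of the class. On this step itself 28.5 kcal/mol with the median added gives 21.8 kcal/mol, 0.2 kcal/mol from the 21.6 kcal/mol at B3LYP-D3(BJ)/def2-SVP: within that allowance; taken as it is, the barrier at B3LYP/def2-SVP misses that at B3LYP-D3(BJ)/def2-SVP by 6.9 kcal/mol; this step is itself among the 62 steps counted. With the geometries unchanged, a better level, ωB97M-V/def2-TZVP, gives this step a barrier of 32.0 kcal/mol.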